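The ring to look at in `C[C:3]1=[CH:4][CH:7]=[CH:5]C1.FC(F)C[CH:9]=[O:1]>>C[C@:3]12C[C@H:5]([CH:7]=[CH:4]1)[O:1][C@@H:9]2CC(F)F` has six atoms: C3, C4, C7 and C5 from `C[C:3]1=[CH:4][CH:7]=[CH:5]C1`, with C9 and O1 from `[O:1]=[CH:9]CC(F)F`. Walk round it: C3 to C4, C4 to C7, C7 to C5, C5 to O1, O1 to C9, and C9 back to C3. Two bonds form, C3-C9 and C5-O1, and they tie the carbon and oxygen of the carbonyl group across the two ends of the diene. C3-C4 drops to a single bond, C7-C5 drops to a single bond, C4-C7 rises to a double bond, and C9-O1 drops to a single bond. The methyl group stays on C3 and the difluoroethyl chain stays on C9, while the ring methylene between C3 and C5 becomes a one-carbon bridge. The transition state is endo. The step drawn here, read from left to right, is a hetero-Diels-Alder reaction of a diene with a heterodienophile.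

Ask for the barrier of this step and the next question is which barrier. What kind of energy stands behind the number? From what zero is it counted? How far do those choices move it?

The setting, unless another is named: electronic energy, ωB97M-V/def2-TZVP//B3LYP-D3(BJ)/def2-SVP, the gas phase, with a barrier measured from the separated molecules. Read that way, the step has an 18.9 kcal/mol barrier at ωB97M-V/def2-TZVP//B3LYP-D3(BJ)/def2-SVP in the gas phase, in electronic energy, above the separated molecules. That bare figure is the one to start from. Put in the zero-point energy and the step shows a 21.4 kcal/mol barrier at ωB97M-V/def2-TZVP//B3LYP-D3(BJ)/def2-SVP in the gas phase, in electronic energy with zero-point energy, above the separated molecules. Next comes a 20.4 kcal/mol barrier at ωB97M-V/def2-TZVP//B3LYP-D3(BJ)/def2-SVP in the gas phase, in enthalpy, above the separated molecules. Free energy is the number a synthetic chemist tends to reach for, and here the calculation gives a 35.2 kcal/mol barrier at ωB97M-V/def2-TZVP//B3LYP-D3(BJ)/def2-SVP in the gas phase, in free energy (harmonic, 1 atm), above the separated molecules. With the low modes handled another way, the same saddle point has a 35.6 kcal/mol barrier at ωB97M-V/def2-TZVP//B3LYP-D3(BJ)/def2-SVP in the gas phase, in free energy (low modes after Grimme, 1 atm), above the separated molecules. The standard state of a free energy is the reference concentration at which each dissolved molecule is counted. The harmonic treatment on the molar scale brings a 33.3 kcal/mol barrier at ωB97M-V/def2-TZVP//B3LYP-D3(BJ)/def2-SVP in the gas phase, in free energy (harmonic, 1 M), above the separated molecules. The low-mode treatment on that scale has a 33.8 kcal/mol barrier at ωB97M-V/def2-TZVP//B3LYP-D3(BJ)/def2-SVP in the gas phase, in free energy (low modes after Grimme, 1 M), above the separated molecules.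

Until now every count has started from the two molecules apart. The two partners also form a complex at the reactant end of the path, and that minimum is a zero of its own. From there the step has a 23.7 kcal/mol barrier at ωB97M-V/def2-TZVP//B3LYP-D3(BJ)/def2-SVP in the gas phase, in electronic energy, above the complex of the two partners. The same start in free energy gives a 28.2 kcal/mol barrier at ωB97M-V/def2-TZVP//B3LYP-D3(BJ)/def2-SVP in the gas phase, in free energy (harmonic, 1 atm), above the complex of the two partners. How far apart do the two zeros lie? Counted from the complex of the two partners the barrier in electronic energy at B3LYP-D3(BJ)/def2-SVP in the gas phase is 7.3 kcal/mol higher than counted from the separated molecules. One caution: in a basis of this size each partner borrows the other's basis functions once the two are close, which lowers the complex and the transition state by a few kcal/mol against the separated molecules (basis-set superposition).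

Where does the step lead? The path shows a -3.1 kcal/mol reaction energy at B3LYP-D3(BJ)/def2-SVP in the gas phase, in electronic energy, between the minima at the two ends of the path. The step carries a -7.6 kcal/mol reaction energy at ωB97M-V/def2-TZVP//B3LYP-D3(BJ)/def2-SVP in the gas phase, in electronic energy, between the minima at the two ends of the path.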